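We start at the reactant end of the path, with two molecules on the board: `C=CC(N)=O` and `C/C=C\N`. With labels on the reacting atoms, the whole change reads `C=[CH:3][C:8](N)=O.C/[CH:6]=[CH:5]\N>>C=[CH:3][C@H:5](N)[C@H:6](C)[C:8](N)=O`. Let us take the left-hand side slowly. In the first molecule C3 is the inner carbon of a vinyl group, double-bonded to a methylene end. It is joined by a single bond to C8, the carbon of the amide group. In the second molecule C5 carries the amino group, C6 carries the methyl group, and the two share a double bond.

Now the right-hand side. C3 is bonded to C5, and C8 is bonded to C6. So C5-C3 forms, C6-C8 forms, C8-C3 breaks, and C5-C6 drops to a single bond. Two bonds form and one breaks. The vinyl group keeps its double bond and now stands on C5, the amide group stands on C6, and the drawing marks C5 and C6 as stereocentres. Reading along the new chain, the two carbons of the old double bond lie between the vinyl group and the amide group. In the calculation the reacting atoms C3, C8, C6 and C5 form a ring of four atoms at the transition state.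

That leaves three things open. How high is the transition state? Where on the path does it lie? And do the bonds change together, or one after the other?

We need two conventions on the board for the walk. For the energies, what follows is electronic energy at B3LYP-D3(BJ)/def2-SVP in the gas phase wherever nothing else is named, with each barrier counted from the complex of the two partners. The bond orders are of Wiberg's kind, in the IAO basis.

Let us put the three bonds that join the ring carbons side by side, the two new ones and the one that breaks. At 26% of the stretch of the path in which the bonds change the electronic energy at B3LYP-D3(BJ)/def2-SVP in the gas phase is 50.2 kcal/mol above the complex of the two partners, with C5-C3 at 2.51 Å (bond order 0.03), C6-C8 at 1.89 Å (0.42), C8-C3 at 1.52 Å (0.93).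

Next we look at the same three bonds at the transition state, and we keep an eye on C8-C3 in particular. At 59% of that stretch the energy is 70.5 kcal/mol, with C5-C3 at 2.16 Å (bond order 0.30), C6-C8 at 1.58 Å (0.85), C8-C3 at 1.81 Å (0.60).

The point at 59% of that stretch is not the path's end: its energy stands 80.2 kcal/mol above the minimum at the product end of the path. The calculation gives a -9.7 kcal/mol reaction energy in electronic energy between the minima at the two ends of the path at B3LYP-D3(BJ)/def2-SVP in the gas phase.

How high is the transition state? The climb comes out as a barrier of 70.5 kcal/mol in electronic energy above the complex of the two partners at B3LYP-D3(BJ)/def2-SVP in the gas phase. Beside it we write a barrier of 68.1 kcal/mol in electronic energy above the complex of the two partners at ωB97M-V/def2-TZVP//B3LYP-D3(BJ)/def2-SVP in the gas phase.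

And where does it lie? The transition state lies at 59% of the stretch of the path in which the bonds change, and judged by how far the bond changes have come, the transition state is central.

Now the sequence of the bonds. Along the path the bonds change in one stage. Within that stage, along the path C6-C8 changes before C5-C3, and along the path C8-C3 lags behind C6-C8. The three midpoints go on the board as well: C6-C8 reaches half of its change at 29% of the stretch of the path in which the bonds change, C8-C3 reaches half of its change at 64% of that stretch, and C5-C3 reaches half of its change at 70% of that stretch.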